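Note to self on this one. The forecaster could see the structures, the bonds that change, the level and the medium, and it had no number from the calculation to lean on. Here is the step: `c1(ccc(nc1)OC1CCNCC1)N1C2(CCC2)C(N(c2cnc([c:5]([Cl:7])c2)C#N)C1=S)=O.c1ccc[c:4](c1)[O-:1]>>C1CCC21N(c1ccc(OC3CCNCC3)nc1)C(N(c1cnc([c:5](c1)[O:1][c:4]1ccccc1)C#N)C2=O)=S.[Cl-:7]`. In kind, the step is an attack of an anionic nucleophile at an aromatic carbon that carries a halogen. Reading the drawing: in the substrate, C5 is a ring carbon of a six-membered ring with one nitrogen, and it carries Cl7. Its ring neighbour carries the cyano group. Another carbon of that ring carries a five-membered ring with a carbonyl and a thiocarbonyl. In the phenoxide, O1 bears the negative charge and sits on C4. C5-O1 forms and C5-Cl7 breaks.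

Now the forecaster's reasoning. The forecaster reasoned that negative charge from the addition could spread onto the neighbouring carbon and into the cyano group. The forecaster thought the ring nitrogen would help mainly through induction. The forecaster judged the activation good but not extreme, because no nitro group or ring nitrogen would sit in the ideal position to take the charge. It thought phenoxide a fairly weak nucleophile. It expected the two partners to be well bound before attack, and it reasoned that some of that binding would have to be given up as the oxygen moved in. On those points the forecaster settled on a figure for the barrier. The forecaster pictured a transition state resembling the adduct. It expected the oxygen to be advanced but short of a full bond. It reasoned that chloride would leave after the addition, so the carbon-chlorine bond should be stretched only modestly.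

Now the calculation. Both energies and geometries come from OrbMol v2, which is a neural network potential. The scale is gas-phase electronic energy, from the complex of the two partners, except where stated. For the height of the step, the calculation arrives at a 28.7 kcal/mol barrier. The blind forecast of 15.0 kcal/mol for the barrier came out 13.7 kcal/mol too low. Across the whole step there is a -19.3 kcal/mol reaction energy, between the minima at either end, with the products still together as one complex. The path started from one initial conformer.

Next, the bonds themselves. GFN2-xTB gave both the charges and the Wiberg bond orders. The saddle point has C5-O1 with a bond order of 0.48 at the saddle point, beside C5-Cl7 with a bond order of 0.91 and C4-O1 with a bond order of 1.18.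

Lengths, taking the new bond from the product side. The product has C5-O1 measuring 1.36 Å at the product end of the path. The saddle point has C5-O1 measuring 1.81 Å at the transition state. The guess of 1.88 Å for C5-O1 turned out 0.07 Å too long.

Then the bond to chlorine. The reactant has a C5-Cl7 distance of 1.73 Å at the start of the path. The saddle point shows C5-Cl7 measuring 1.78 Å in the transition state. The forecast of 2.03 Å for C5-Cl7 came out 0.25 Å too long. The potential was trained to match ωB97M-V in def2-TZVPD. To agree with DFT on like steps, the energy of the saddle point was lowered by three tenths of a kcal/mol.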